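`C=C/[CH:2]=[N+:6](/C)[CH2-:8].CC[C:3]#[CH:5]>>C=C[C@H:2]1[N:6](C)[CH2:8][C:3](CC)=[CH:5]1`

`C/[N+:6]([CH2-:8])=[CH:2]/[C:1](C)=O.CC[C:3]#[CH:5]>>CC[C:3]1=[CH:5][C@@H:2]([C:1](C)=O)[N:6](C)[CH2:8]1`

Taken from left to right as drawn, the one reaction is a 1,3-dipolar cycloaddition of an azomethine ylide to an alkyne and so is the other.

A single group separates the two reactions: a vinyl group in the vinyl member, an acetyl group in the acetyl member. The left-hand side of each reaction holds two molecules. The azomethine ylide has the chain C2, N6, C8, with a double bond between C2 and N6, a formal positive charge on N6 and a formal negative charge on C8. Its partner is the alkyne, with a triple bond between C3, which bears an ethyl group, and C5, which bears a hydrogen. The right-hand side of each reaction holds one molecule, a five-membered ring of C2, C5, C3, C8 and N6. Two bonds are new there, C2-C5 and C8-C3. The link between C3 and C5 is a double bond on that side, the link between C2 and N6 a single bond, and the formal charges are gone. The changed group stands on C2, an atom whose bonds change, on both sides of each reaction. The acetyl group is attached there through its carbonyl carbon C1. In the ring, C2 lies between N6 and C5.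

The structures of reactants and products were optimised once, in the gas phase, and both media use them; only the medium changes; the reaction energies stay electronic and at B3LYP-D3(BJ)/def2-SVP; which member has the lower, that is the more negative, reaction energy is said only for differences above 1.0 kcal/mol; either member's reaction energy is a difference between the separate, relaxed molecules of the two sides: right-hand side less left-hand side.

The vinyl member has a reaction energy of -76.8 kcal/mol in the gas phase, the acetyl member one of -68.2 kcal/mol: a difference of 8.6 kcal/mol, and the vinyl member lies lower.

In a conductor-like polarizable continuum model of toluene, -74.2 kcal/mol is computed as the reaction energy of the vinyl member, -65.0 kcal/mol as that of the acetyl member; the difference comes to 9.2 kcal/mol, and the lower value belongs to the vinyl member.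

On paper, the acetyl member's reaction forwards and the vinyl member's backwards add up to an exchange, whose energy is the acetyl member's reaction energy less the vinyl member's.

On going from the gas phase to the conductor-like model of toluene the reaction energy of the vinyl member shifts by +2.6 kcal/mol, the one of the acetyl member by +3.2 kcal/mol; that takes the difference from +8.6 kcal/mol to +9.2 kcal/mol: a change of 0.6 kcal/mol.

The count for this class covers 545 pairs built from 374 reactions: 0.4 kcal/mol is the median size of a difference's change, 2.3 kcal/mol that of a reaction energy's shift; in eight pairs out of ten the change is 0.8 kcal/mol or less; a lower member can be named in the gas phase in 468 pairs: in the conductor-like model of toluene the same member is lower in 462, the other in none, and the call is too close in 6; this pair is part of that count.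

Given a further pair from this class, take the difference in the conductor-like model of toluene to be its value in the gas phase: within 0.8 kcal/mol of that value eight times out of ten; the ranking is kept in 462 of 468 ranked pairs; single reaction energies are shifted at least twice as much, 2.3 kcal/mol against 0.4 kcal/mol in the median; the counts compare one setting with the other and give no verdict on the continuum model.

In this pair the difference changes by 0.6 kcal/mol, within the rule's 0.8 kcal/mol; and the vinyl member keeps the lower reaction energy from the gas phase to the conductor-like model of toluene.

How often such an estimate holds was counted on some computed cases of the class; for further cases it may hold less often.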